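I take the step as drawn: `C/[C:9](C(=O)C(F)(F)F)=[S+:8]\[O-:5].C[C:6]#[C:7]Br>>C[C@:9]1(C(=O)C(F)(F)F)[S:8][O:5][C:6](C)=[C:7]1Br`.

Two bonds have to be made, C9-C7 and O5-C6. No bond is drawn as breaking. C9-S8 drops to a single bond. C7-C6 is drawn triple on the left and double on the right. The step drawn here, read from left to right, is a 1,3-dipolar cycloaddition of a sulfine (a thiocarbonyl oxide) to an alkyne. This sulfine has two forms, and this step starts from the one with the larger group on carbon across from the oxygen; its barrier and reaction energy count from that form alone.

I read the labels. S8 stands between C9 and O5. C9 carries a methyl group and a carbonyl group with a trifluoromethyl group on it. C7 bears the bromine and C6 the methyl group. Now I walk round the product: C9, S8, O5, C6, C7, and back to C9. That is a ring of five atoms.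

Next I fix the geometry. The saddle point and the minima on both sides were optimised at B3LYP-D3(BJ)/def2-SVP. Every other level I use is a single point on those geometries. At the saddle point the reacting atoms form a ring of five atoms, and the carbonyl group on C9 is s-trans to the C9-S8 bond. How high is the barrier at each level? What does going to each other level do to it? What happens to the reaction energy?

One convention comes before any energy: the setting, unless another is named: electronic energy, B3LYP-D3(BJ)/def2-SVP, the gas phase, with a barrier measured from the separated molecules.

I take the shifts one level at a time. I start on the same basis set: going from B3LYP-D3(BJ)/def2-SVP to B3LYP/def2-SVP//B3LYP-D3(BJ)/def2-SVP, in electronic energy in the gas phase, raises the barrier, counted from the separated molecules, by 10.8 kcal/mol. Now the other basis set: going from B3LYP-D3(BJ)/def2-SVP to B3LYP-D3(BJ)/def2-TZVP//B3LYP-D3(BJ)/def2-SVP, in electronic energy in the gas phase, raises the barrier, counted from the separated molecules, by 6.6 kcal/mol. I move to the next functional on that basis set: going from B3LYP-D3(BJ)/def2-SVP to M06-2X/def2-TZVP//B3LYP-D3(BJ)/def2-SVP, in electronic energy in the gas phase, raises the barrier, counted from the separated molecules, by 10.5 kcal/mol. Then a third functional, back on the first basis set: going from B3LYP-D3(BJ)/def2-SVP to ωB97X-D/def2-SVP//B3LYP-D3(BJ)/def2-SVP, in electronic energy in the gas phase, raises the barrier, counted from the separated molecules, by 7.0 kcal/mol. I finish with that functional on the second basis set: going from B3LYP-D3(BJ)/def2-SVP to ωB97X-D/def2-TZVP//B3LYP-D3(BJ)/def2-SVP, in electronic energy in the gas phase, raises the barrier, counted from the separated molecules, by 14.0 kcal/mol.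

Now the barriers themselves, in the same order. One set of structures, the saddle point and the minima on both sides as optimised at B3LYP-D3(BJ)/def2-SVP, gives a barrier in electronic energy above the separated molecules in the gas phase of 13.6 kcal/mol at B3LYP-D3(BJ)/def2-SVP, 24.4 kcal/mol at B3LYP/def2-SVP, 20.2 kcal/mol at B3LYP-D3(BJ)/def2-TZVP, 24.1 kcal/mol at M06-2X/def2-TZVP, 20.6 kcal/mol at ωB97X-D/def2-SVP and 27.6 kcal/mol at ωB97X-D/def2-TZVP.

The reaction energies are next, again in that order. I begin at the geometry's own level, where the calculation has a reaction energy of -64.6 kcal/mol between the separate, relaxed molecules of the two sides, in electronic energy at B3LYP-D3(BJ)/def2-SVP in the gas phase. Then I write down a reaction energy of -54.0 kcal/mol between the separate, relaxed molecules of the two sides, in electronic energy at B3LYP/def2-SVP//B3LYP-D3(BJ)/def2-SVP in the gas phase. Next comes a reaction energy of -47.8 kcal/mol between the separate, relaxed molecules of the two sides, in electronic energy at B3LYP-D3(BJ)/def2-TZVP//B3LYP-D3(BJ)/def2-SVP in the gas phase. The second functional brings a reaction energy of -54.6 kcal/mol between the separate, relaxed molecules of the two sides, in electronic energy at M06-2X/def2-TZVP//B3LYP-D3(BJ)/def2-SVP in the gas phase. The third, on its first basis set, comes to a reaction energy of -68.3 kcal/mol between the separate, relaxed molecules of the two sides, in electronic energy at ωB97X-D/def2-SVP//B3LYP-D3(BJ)/def2-SVP in the gas phase. I end with a reaction energy of -51.2 kcal/mol between the separate, relaxed molecules of the two sides, in electronic energy at ωB97X-D/def2-TZVP//B3LYP-D3(BJ)/def2-SVP in the gas phase.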